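Here is the problem as it is set: `C/[C:6](O)=[CH:3]/N[CH2:1][CH:9](C)[CH3:4]>>C[CH:9]=[CH2:4].C[CH:6](O)[CH:3]1N[CH2:1]1`. How high is the barrier of this step, and what is its reaction energy? On the convention, energies are given in electronic energy at B3LYP-D3(BJ)/def2-SVP in the gas phase, unless something else is named, and a barrier is counted from the minimum at the reactant end of the path.

Let us read the drawing together. The reactant is one chain. The enol carbon C6 carries a methyl group and a hydroxyl group and is double-bonded to C3; C3 is bonded to nitrogen, nitrogen to the methylene C1, and C1 to C9, which bears the methyl carbon C4 with its hydrogen H4. On the right we see two molecules, propene and an aziridine with a hydroxyethyl side chain. So C9-C1 breaks and C4-H4 breaks, while C6-H4 forms and C1-C3 forms, which closes the three-membered ring. The reacting atoms form a ring of six atoms at the saddle point.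

What would one say with the structures alone? The forecaster reasoned that the methyl hydrogen is unactivated and that its bond should cost a lot to break. It reasoned, mistakenly, that the saturated carbon-carbon bond has no weakening substituent; in fact the nitrogen on C1 weakens that bond somewhat. Closing a three-membered ring in the same motion was expected to add further cost. The forecaster concluded that the barrier should lie above that of ordinary pericyclic hydrogen shifts. For the hydrogen, the forecaster pictured it near the midpoint of its transfer, and it thought that H4 would stay slightly closer to its origin.

Now the energy question. The calculation finds a barrier of 99.1 kcal/mol in electronic energy above the minimum at the reactant end of the path at B3LYP-D3(BJ)/def2-SVP in the gas phase. On this height, the blind forecast of 62.0 kcal/mol for the barrier in electronic energy above the minimum at the reactant end of the path at B3LYP-D3(BJ)/def2-SVP in the gas phase came out 37.1 kcal/mol too low.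

Where does the hydrogen sit? The optimised saddle point has C4-H4 at 1.22 Å at the transition state and C6-H4 at 1.59 Å. The forecast of 1.38 Å for C4-H4 came out 0.16 Å too long. For the arriving end, the forecast of 1.42 Å for C6-H4 came out 0.17 Å too short.

How far have the carbon bonds gone? A word on terms: by bond order is meant the Wiberg bond order in the IAO basis, by charge the IAO charge. Among the breaking bonds, the bond order of C4-H4 at the transition state, 0.66, is larger than that of C9-C1, 0.38. Among the forming bonds, the bond order of C1-C3 at the transition state, 0.58, is larger than that of C6-H4, 0.26. As for the motion across the top, we have a single imaginary frequency of 810i cm-1, and C6-H4 makes up 55% of the stretching of the four forming and breaking bonds in the imaginary mode.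

The answer: a barrier of 99.1 kcal/mol in electronic energy above the minimum at the reactant end of the path at B3LYP-D3(BJ)/def2-SVP in the gas phase; a reaction energy of 38.8 kcal/mol in electronic energy between the minima at the two ends of the path at B3LYP-D3(BJ)/def2-SVP in the gas phase.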